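In `N#CC[C:7]1=[C:3](C(F)(F)F)[CH2:4][S:9](=O)(=O)[CH2:5]1>>N#CC[C:7]([C:3](C(F)(F)F)=[CH2:4])=[CH2:5].O=[S:9]=O`, C4-S9 and C5-S9 break, C4-C3 rises to a double bond, C7-C5 rises to a double bond, and C3-C7 drops to a single bond. As drawn, from left to right, this step is a cheletropic loss of sulfur dioxide from a 3-sulfolene to a diene. The reactant is drawn as a five-membered ring. Its sulfur carries two oxygens and sits between two methylene carbons, C4 and C5. C3 bears the trifluoromethyl group, and C7 bears a methylene that carries the cyano group. Sulfur leaves with its two oxygens, and the carbon chain left over is open.

A sceptic asks what has to be known before anyone quotes a barrier for this change. How high is the saddle point? Counted from where? And if the method for the energy changes while the structures stay, what becomes of that height?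

A height needs its terms fixed in advance: unless something else is named, an energy here is an electronic energy at ωB97M-V/def2-TZVP on geometries from B3LYP-D3(BJ)/def2-SVP in the gas phase, and a barrier is counted from the reactant at its lowest located minimum. For this saddle point the calculation arrives at a barrier in electronic energy above the reactant at its lowest located minimum at ωB97M-V/def2-TZVP//B3LYP-D3(BJ)/def2-SVP in the gas phase that comes to 33.5 kcal/mol.

Next comes the zero. One molecule enters the step, so there are no separated partners to count from. The path itself begins at a minimum at its reactant end, and that minimum is a starting point of its own. Counted along the path, the climb comes out as a barrier in electronic energy above the minimum at the reactant end of the path at ωB97M-V/def2-TZVP//B3LYP-D3(BJ)/def2-SVP in the gas phase that comes to 33.5 kcal/mol.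

Now the method has to be tested, with the geometries held in place. What does each method report for one and the same saddle point? Keeping the structures of the saddle point and of the minima on both sides as B3LYP-D3(BJ)/def2-SVP gave them, the barrier in electronic energy above the reactant at its lowest located minimum in the gas phase is 19.7 kcal/mol at B3LYP-D3(BJ)/def2-SVP, 25.8 kcal/mol at B3LYP-D3(BJ)/def2-TZVP, 31.2 kcal/mol at M06-2X/def2-TZVP, 32.9 kcal/mol at PBE0-D3(BJ)/def2-TZVP and 33.5 kcal/mol at ωB97M-V/def2-TZVP.

Each of these can also be set against the level that supplied the geometries. Take the same basis of comparison for the functional that made them: in electronic energy in the gas phase, the change from B3LYP-D3(BJ)/def2-SVP to B3LYP-D3(BJ)/def2-TZVP//B3LYP-D3(BJ)/def2-SVP raises the barrier, counted from the reactant at its lowest located minimum, by 6.1 kcal/mol. The next comparison starts from the same place: in electronic energy in the gas phase, the change from B3LYP-D3(BJ)/def2-SVP to M06-2X/def2-TZVP//B3LYP-D3(BJ)/def2-SVP raises the barrier, counted from the reactant at its lowest located minimum, by 11.5 kcal/mol. The remaining one reads alike in form: in electronic energy in the gas phase, the change from B3LYP-D3(BJ)/def2-SVP to PBE0-D3(BJ)/def2-TZVP//B3LYP-D3(BJ)/def2-SVP raises the barrier, counted from the reactant at its lowest located minimum, by 13.2 kcal/mol.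

One question is left: where does the step lead, with the diene `C=C(CC#N)C(=C)C(F)(F)F` and `O=S=O` at the far end of the path? The step has a reaction energy in electronic energy between the minima at the two ends of the path at B3LYP-D3(BJ)/def2-SVP in the gas phase that comes to -1.0 kcal/mol. It also has a reaction energy in electronic energy between the minima at the two ends of the path at ωB97M-V/def2-TZVP//B3LYP-D3(BJ)/def2-SVP in the gas phase that comes to 11.5 kcal/mol.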